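Six atoms carry every change in `C/[CH:7]=[CH:8]/[CH2:3][O:1]/[CH:6]=[CH:2]/c1ccoc1`: O1, C3, C8, C7, C2 and C6. Read around the chain, O1 is bonded to C3 and to C6, C3 to C8, C8 to C7, and C6 to C2. The two ends, C7 and C2, are not yet joined.

Which bonds must change to reach `C[C@@H:7]([CH:8]=[CH2:3])[C@H:2](c1ccoc1)[CH:6]=[O:1]`? C2-C7 forms and O1-C3 breaks. C6-O1 rises to a double bond, giving the aldehyde, and C3-C8 rises to a double bond, giving the vinyl end. C2-C6 drops to a single bond, and C8-C7 drops to a single bond. At the saddle point the reacting atoms form a ring of six atoms, in a boat shape.

How high is that saddle point, and does the answer depend on the kind of energy in which it is quoted? A convention comes before any value: unless something else is named, an energy here is an electronic energy at ωB97M-V/def2-TZVP on geometries from B3LYP-D3(BJ)/def2-SVP in the gas phase, and a barrier is counted from the reactant at its lowest located minimum.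

In that convention the computed climb is a barrier of 34.6 kcal/mol in electronic energy above the reactant at its lowest located minimum at ωB97M-V/def2-TZVP//B3LYP-D3(BJ)/def2-SVP in the gas phase.

What does the zero-point energy do to it? Here going from electronic energy to electronic energy with zero-point energy at B3LYP-D3(BJ)/def2-SVP in the gas phase lowers the barrier, counted from the reactant at its lowest located minimum, by 2.0 kcal/mol. The resulting value is a barrier of 32.6 kcal/mol in electronic energy with zero-point energy above the reactant at its lowest located minimum at ωB97M-V/def2-TZVP//B3LYP-D3(BJ)/def2-SVP in the gas phase.

What does the enthalpy do? The calculation finds that going from electronic energy to enthalpy at B3LYP-D3(BJ)/def2-SVP in the gas phase lowers the barrier, counted from the reactant at its lowest located minimum, by 2.3 kcal/mol.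

And the free energy with every vibration treated as harmonic? In this case going from electronic energy to free energy (harmonic, 1 atm) at B3LYP-D3(BJ)/def2-SVP in the gas phase moves the barrier, counted from the reactant at its lowest located minimum, by 0.9 kcal/mol, which counts as about the same.

How are the softest vibrations to be handled? In the treatment after Grimme the entropy of each vibration lies between that of a harmonic oscillator and that of a free rotor, moving toward the rotor as the vibration gets softer, while zero-point energy and enthalpy stay harmonic.

With that treatment, going from electronic energy to free energy (low modes after Grimme, 1 atm) at B3LYP-D3(BJ)/def2-SVP in the gas phase lowers the barrier, counted from the reactant at its lowest located minimum, by 1.3 kcal/mol. The optimised structures then yield a barrier of 33.3 kcal/mol in free energy (low modes after Grimme, 1 atm) above the reactant at its lowest located minimum at ωB97M-V/def2-TZVP//B3LYP-D3(BJ)/def2-SVP in the gas phase.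

What remains is the standard state. For the harmonic free energy the computed answer is a barrier of 33.7 kcal/mol in free energy (harmonic, 1 M) above the reactant at its lowest located minimum at ωB97M-V/def2-TZVP//B3LYP-D3(BJ)/def2-SVP in the gas phase.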